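Four bonds have to change in `CC(=O)c1ccc([C@H:1]2[CH:9]=[CH:3][CH2:8]2)cc1>>CC(=O)c1ccc(/[CH:1]=[CH:9]\[CH:3]=[CH2:8])cc1`: C1-C8 has to be broken, and C1-C9, C3-C8 and C9-C3 each have to change order, with no new bond between atoms that start apart. The step drawn here, read from left to right, is an electrocyclic ring opening of a cyclobutene.

The starting material is a cyclobutene carrying a para-acetylphenyl group: a benzene ring with an acetyl group on one carbon and the four-membered ring on the carbon opposite. That four-membered ring runs C1, C9, C3, C8 and back to C1. C9 and C3 are the two alkene carbons, and each bears one hydrogen. C8 is a methylene carbon, joined to C3 and to C1. C1 is the one substituted carbon of the ring: it bears the benzene ring and one hydrogen, and it is a stereocentre, drawn with a defined configuration. The acetyl group and the benzene ring stand outside the four ring carbons, and every bond that changes lies inside that ring.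

C1-C8 breaks, and the four-membered ring opens. C9-C3 drops to a single bond, and C1-C9 and C3-C8 each rise to a double bond. What is new in the product is an open chain with two double bonds joined through C9-C3. C1 now bears the benzene ring and one hydrogen on a double bond drawn cis, with the benzene ring and C3 on the same side, and it is a stereocentre no longer. C8 is now a terminal methylene end.

On geometries from B3LYP-D3(BJ)/def2-SVP throughout: electronic energies in the gas phase, with barriers from the reactant at its lowest located minimum. From M06-2X/def2-TZVP to ωB97M-V/def2-TZVP this step's barrier goes from 38.4 kcal/mol to 39.1 kcal/mol: by +0.7 kcal/mol. Eight of ten of the 208 steps of its class computed alike show a move between 0.0 kcal/mol and +0.9 kcal/mol, with a median of +0.3 kcal/mol: this step lies inside that span. The class's median move, +0.3 kcal/mol, is small: what counts on a next step of this class computed alike is the allowance: the barrier at M06-2X/def2-TZVP with the median added came within 0.6 kcal/mol of the barrier at ωB97M-V/def2-TZVP in eight of ten or more of these steps. For this step too the sum came within the allowance: 38.7 kcal/mol, 0.4 kcal/mol from its barrier at ωB97M-V/def2-TZVP.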